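Let us start with what stands on the board. The reactant `OC[C:5]#[C:2][CH2:6][O:3][CH:4]=[CH2:7]` is a chain. A vinyl group, C7 and C4, hangs on the ether oxygen O3. O3 is joined to the methylene carbon C6, and C6 is joined to the alkyne carbon C2. The other alkyne carbon, C5, bears a hydroxymethyl group. That group appears again on C5 in the product `OC[C:5]([CH2:7][CH:4]=[O:3])=[C:2]=[CH2:6]`.

Now the bonds. C7-C5 forms and O3-C6 breaks. Around them the drawn orders shift: C4-O3 rises to a double bond, and we get an aldehyde. C6-C2 rises to a double bond. C7-C4 drops to a single bond. The triple bond of the alkyne is drawn as a double bond in the product, and so C6, C2 and C5 end as an allene. The reacting atoms C7, C4, O3, C6, C2 and C5 form a ring of six atoms at the transition state.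

What would one say from the drawing alone? The forecaster reasoned that all the bond changes belong to a single pericyclic event, so the path should run in one stage with no intermediate. The forecaster thought that the hydroxymethyl group would be a spectator and would leave the barrier unaffected. It reasoned that turning a linear alkyne into an allene and bringing C7 over C5 would cost something, so the barrier was expected to lie somewhat over that of the simplest allyl analogue. The forecaster argued that growing carbonyl character should stabilise partial charge at the oxygen end, so the cleavage of O3-C6 was expected to run ahead of the closure of C7-C5. The forecaster judged that the bond changes would be roughly midway at the saddle point, so a central transition state was expected.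

Now we walk the path, and we fix our conventions: barriers are counted from the minimum at the reactant end of the path; unless something else is named they are given in electronic energy, in the gas phase, at B3LYP-D3(BJ)/def2-SVP. Also, charges are IAO charges and bond orders are Wiberg bond orders in the IAO basis.

How high is the top? In the calculation we meet a barrier in electronic energy above the minimum at the reactant end of the path at B3LYP-D3(BJ)/def2-SVP in the gas phase that comes to 24.8 kcal/mol. Beside it, on the same geometries, stands a barrier in electronic energy above the minimum at the reactant end of the path at ωB97M-V/def2-TZVP//B3LYP-D3(BJ)/def2-SVP in the gas phase that comes to 29.3 kcal/mol. On the height, the blind forecast of 30.0 kcal/mol for the barrier in electronic energy above the minimum at the reactant end of the path at B3LYP-D3(BJ)/def2-SVP in the gas phase lies 5.2 kcal/mol over the calculated value.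

Where on the path does that top sit? The transition state comes at 40% of the stretch of the path in which the bonds change. As to its position, the blind forecast that the transition state would be central does not hold: judged by how far the bond changes have come, the transition state is early.

Let us look just past the top, at the two ends of the ring where the carbon-carbon contact and the carbon-oxygen bond face each other: 50% into the stretch of the path in which the bonds change, the electronic energy at B3LYP-D3(BJ)/def2-SVP in the gas phase stands at 22.9 kcal/mol above the minimum at the reactant end of the path; C7-C5 is 2.02 Å long (bond order 0.50), O3-C6 is 1.85 Å long (0.41).

Which of the two bonds gets to its midpoint where? O3-C6 reaches half of its change at 46% of the stretch of the path in which the bonds change, and C7-C5 reaches half of its change at 49% of that stretch. The blind forecast that O3-C6 would change before C7-C5 along the path stays open: the calculation does not settle it.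

What remains is the end of the stretch, where we want to see the aldehyde and the allene in place and the ring opened at oxygen: 100% into the stretch of the path in which the bonds change, the electronic energy at B3LYP-D3(BJ)/def2-SVP in the gas phase stands at 9.2 kcal/mol below the minimum at the reactant end of the path; C7-C5 is 1.56 Å long (bond order 0.93), O3-C6 is 2.41 Å long (0.04).

And for the profile as a whole, the blind forecast that the path would run in one stage holds: the path runs in one stage.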